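The question: for the step `c1csc([C:9]#[N+:5][O-:2])c1.CO[C:8]#[CH:1]>>CO[c:8]1[o:2][n:5][c:9](-c2cccs2)[cH:1]1`, how high is the barrier at each level of theory applied to one set of optimised structures?

In the first reactant, C9 carries the thiophene ring and is triply bonded to N5; N5 bears a positive formal charge and is joined to O2, which bears a negative one. In the second reactant, C8 carries the methoxy group and C1 carries one hydrogen, and these two carbons share a triple bond. Two bonds form, C9-C1 and O2-C8. The first new bond joins the carbon bearing the thiophene ring to the carbon bearing the hydrogen. The second joins the oxygen to the carbon bearing the methoxy group. The product is a five-membered ring running through O2, N5, C9, C1 and C8.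

The step drawn here, read from left to right, is a 1,3-dipolar cycloaddition of a nitrile oxide to an alkyne.

At the saddle point the reacting atoms form a ring of five atoms. That saddle point and the minima on both sides were optimised at B3LYP-D3(BJ)/def2-SVP in gas phase, and each further level is a single point on those structures. How high does the saddle point lie above the separated molecules? And what does each further level give for the barrier and for the whole step?

To fix the convention: what follows is electronic energy at B3LYP-D3(BJ)/def2-SVP in the gas phase, with each barrier counted from the separated molecules, wherever nothing else is named. The optimisation level itself gives a barrier that comes to 8.3 kcal/mol above the separated molecules, in electronic energy at B3LYP-D3(BJ)/def2-SVP in the gas phase. For the whole step it gives a reaction energy of -90.0 kcal/mol between the separate, relaxed molecules of the two sides, in electronic energy at B3LYP-D3(BJ)/def2-SVP in the gas phase.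

The first single point leaves the dispersion term out. It yields a barrier that comes to 13.7 kcal/mol above the separated molecules, in electronic energy at B3LYP/def2-SVP//B3LYP-D3(BJ)/def2-SVP in the gas phase. The whole step now carries a reaction energy of -84.7 kcal/mol between the separate, relaxed molecules of the two sides, in electronic energy at B3LYP/def2-SVP//B3LYP-D3(BJ)/def2-SVP in the gas phase. At B3LYP-D3(BJ)/def2-SVP, in electronic energy, the D3(BJ) dispersion term lowers the barrier, counted from the separated molecules, by 5.4 kcal/mol.

Then the functional changes while the basis set stays. This single point brings a barrier that comes to 8.8 kcal/mol above the separated molecules, in electronic energy at PBE0-D3(BJ)/def2-SVP//B3LYP-D3(BJ)/def2-SVP in the gas phase. Its figure for the whole step is a reaction energy of -97.9 kcal/mol between the separate, relaxed molecules of the two sides, in electronic energy at PBE0-D3(BJ)/def2-SVP//B3LYP-D3(BJ)/def2-SVP in the gas phase. Set against B3LYP-D3(BJ)/def2-SVP, PBE0-D3(BJ)/def2-SVP//B3LYP-D3(BJ)/def2-SVP moves the barrier, counted from the separated molecules, by 0.5 kcal/mol: the two values count as about the same; both barriers are in electronic energy in the gas phase.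

Finally the functional stays while the basis set changes. The calculation now arrives at a barrier that comes to 10.6 kcal/mol above the separated molecules, in electronic energy at PBE0-D3(BJ)/def2-TZVP//B3LYP-D3(BJ)/def2-SVP in the gas phase. For the whole step there is a reaction energy of -94.4 kcal/mol between the separate, relaxed molecules of the two sides, in electronic energy at PBE0-D3(BJ)/def2-TZVP//B3LYP-D3(BJ)/def2-SVP in the gas phase. Set against B3LYP-D3(BJ)/def2-SVP, PBE0-D3(BJ)/def2-TZVP//B3LYP-D3(BJ)/def2-SVP raises the barrier, counted from the separated molecules, by 2.3 kcal/mol; both barriers are in electronic energy in the gas phase.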